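To get from the left side to the right side of `C1CCC([NH2+:7][BH3-:6])C1.O=[C:9]=[O:5]>>C1CCC([NH:7][BH2:6])C1.O=[CH:9][OH:5]`, you have to make two bonds, H7-O5 and H6-C9, and break two, H7-N7 and B6-H6. Read the left side slowly with me. N7 carries H7, a second hydrogen, the ring and B6. B6 carries H6 and two further hydrogens. That ring has five carbons, and it stands unchanged on both sides. In the drawing N7 has a positive formal charge and B6 a negative one, and on the right both are neutral. B6-N7 is drawn as a single bond on both sides.

Now the other partner, carbon dioxide. Its carbon C9 is doubly bonded to O5 and to a second oxygen. On the right, the former H6 is bonded to C9 and the former H7 is bonded to O5, and C9-O5 drops to a single bond. The other carbon-oxygen bond stays double, and what you have there is formic acid. Notice that each of the two moving hydrogens leaves a different atom of the left partner and lands on a different atom of the right partner. The step drawn here, read from left to right, is a transfer of two hydrogens from an amine borane to carbon dioxide.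

Now you need the conventions for everything that comes next. Unless something else is named, an energy here is an electronic energy at B3LYP-D3(BJ)/def2-SVP in the gas phase, and a barrier is counted from the complex of the two partners. Bond orders are Wiberg bond orders in the IAO basis and charges are IAO charges.

Walk the path with me now. Start with H7 and H6: at 1% of the stretch of the path in which the bonds change the electronic energy at B3LYP-D3(BJ)/def2-SVP in the gas phase is 7.1 kcal/mol above the complex of the two partners, with H7-O5 at 1.77 Å (bond order 0.06), H6-C9 at 1.98 Å (0.05), H7-N7 at 1.02 Å (0.83), B6-H6 at 1.22 Å (0.92).

Where does the transition state lie? The transition state lies at 50% of the stretch of the path in which the bonds change. How high is it? The calculation gives a 21.9 kcal/mol barrier in electronic energy above the complex of the two partners at B3LYP-D3(BJ)/def2-SVP in the gas phase. Beside it stands a 27.1 kcal/mol barrier in electronic energy above the complex of the two partners at ωB97M-V/def2-TZVP//B3LYP-D3(BJ)/def2-SVP in the gas phase. Is that saddle point early or late? Judged by how far the bond changes have come at the transition state, 58% on average (under 40% early, over 60% late), the transition state is central; the per cent of the stretch says where it lies on the way, which is another measure.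

Now go on along the path and look at H7 and H6 again: at 98% of the stretch of the path in which the bonds change the electronic energy at B3LYP-D3(BJ)/def2-SVP in the gas phase is 9.7 kcal/mol above the complex of the two partners, with H7-O5 at 0.99 Å (bond order 0.76), H6-C9 at 1.12 Å (0.84), H7-N7 at 1.81 Å (0.09), B6-H6 at 1.96 Å (0.07). At 98% of that stretch the path is not yet at its end: the energy there lies 6.1 kcal/mol above the minimum at the product end of the path. The calculation finds a reaction energy in electronic energy between the minima at the two ends of the path at B3LYP-D3(BJ)/def2-SVP in the gas phase that comes to 3.6 kcal/mol.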